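Question: for the step `N/[C:2](O)=[N:4]\C[C:3](=O)[OH:7]>>N[C:2](O)([N:4]1C[C:3]1=O)[OH:7]`, which bonds change, how far does its barrier differ between two kinds of calculation, and what is to be allowed for on a next step of its class?

C3-N4 and C2-O7 have to be made, C3-O7 has to be broken, and C2-N4 drops to a single bond. In this step, as in every member of its class, a carbon-nitrogen bond forms, a carbon-oxygen bond forms, a carbon-oxygen bond breaks and a carbon-nitrogen double bond becomes a single bond; the members are steps that start from one molecule, all from a public data set and recomputed here. The sorting looks at the changing bonds and at which of them share an atom, at nothing beyond in the molecule; the members hold up to 9 non-hydrogen atoms.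

The reactant is one open-chain molecule. C2 carries an amino group and a hydroxyl group beside its double bond to N4. N4 is joined through a methylene group to C3, the carbon of a carboxylic acid group, which holds a carbonyl oxygen and the hydroxyl oxygen O7. At the saddle point the reacting atoms C2, N4, C3 and O7 form a ring of four atoms. O7 ends on C2 with its hydrogen. The product has a new three-membered lactam ring made of N4, the methylene carbon and C3, with its carbonyl oxygen on C3. C2 now bears the amino group, two hydroxyl groups and N4, all by single bonds.

Both barriers are electronic energies in the gas phase, counted from the minimum at the reactant end of the path, on geometries from B3LYP-D3(BJ)/def2-SVP. From M06-2X/def2-TZVP to ωB97M-V/def2-TZVP this step's barrier goes from 78.3 kcal/mol to 76.1 kcal/mol: by -2.2 kcal/mol. In its class, 74 steps computed alike, the same change comes to -2.6 kcal/mol in the median and to between -3.7 kcal/mol and -1.8 kcal/mol in eight of ten: this step lies inside that span. For a next step of this class computed alike, add the class's median to its barrier at M06-2X/def2-TZVP and allow 1.1 kcal/mol either way for the barrier at ωB97M-V/def2-TZVP: it held in eight of ten or more of these steps. 2.2 kcal/mol is this step's miss with nothing added, 0.4 kcal/mol its miss with the median added (78.3 kcal/mol gives 75.7 kcal/mol, against 76.1 kcal/mol at ωB97M-V/def2-TZVP); the second is within the allowance. This step belongs to the 74 steps counted.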